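`CC(=O)[CH:1]=[N+:3]=[N-:5].FC(F)(F)[C:8]#[CH:2]>>CC(=O)[C@@H:1]1[N:3]=[N:5][CH:2]=[C:8]1C(F)(F)F`

`c1ccc([CH:1]=[N+:3]=[N-:5])cc1.FC(F)(F)[C:8]#[CH:2]>>FC(F)(F)[C:8]1=[CH:2][N:5]=[N:3][C@@H:1]1c1ccccc1`

The two reactions drawn here belong to one class: read from left to right, each is a 1,3-dipolar cycloaddition of a diazo compound to an alkyne.

The single change between the two structures is the group on C1: the acetyl member carries an acetyl group there, joined through its carbonyl carbon, and the phenyl member carries a phenyl ring, joined through a ring carbon. C1 is an atom that gains a bond in the reaction, which places the changed group directly on a reacting atom. In each diazo compound the chain runs from C1 through N3 to N5, with one hydrogen on C1, a formal positive charge on N3 and a formal negative charge on N5. The partner is the same alkyne in both members: C2 is its terminal carbon and bears a hydrogen, while C8 bears the trifluoromethyl group. Two bonds form, C1-C8 and N5-C2, and the drawing breaks no bond outright. C1-N3 drops to a single bond, and the triple bond C8-C2 becomes a double bond. Each product is a five-membered ring of C1, N3, N5, C2 and C8, with a nitrogen-nitrogen double bond between N3 and N5. C1 is now a ring carbon with four single bonds, holding its hydrogen and the acetyl group or the phenyl ring, and the trifluoromethyl group stays on C8.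

Gaps of 1.0 kcal/mol or less are left uncalled; the numbers compared are electronic energies at B3LYP-D3(BJ)/def2-SVP; one set of geometries, from the gas phase, serves both media; a barrier means, for both members, the height above the separated molecules.

The barriers in the gas phase are 11.2 kcal/mol for the acetyl member and 6.4 kcal/mol for the phenyl member: the phenyl member has the lower one, by 4.8 kcal/mol.

In a conductor-like polarizable continuum model of acetonitrile the calculation gives 13.1 kcal/mol for the acetyl member and 7.6 kcal/mol for the phenyl member; between the two lies a gap of 5.5 kcal/mol, the phenyl member being the lower.

The change from the gas phase to the conductor-like model of acetonitrile moves the acetyl member's barrier by +1.9 kcal/mol and the phenyl member's by +1.2 kcal/mol; the phenyl member's barrier less the acetyl member's makes a gap of -4.8 kcal/mol before the change and of -5.5 kcal/mol after, a move of 0.7 kcal/mol.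

Among 326 counted pairs that 312 reactions of the class form, by size, the median move is 1.5 kcal/mol for a barrier and 0.6 kcal/mol for a gap, and eight gaps of ten move by 1.4 kcal/mol or less; among the 225 pairs with a called gap in the gas phase the order is the same in the conductor-like model of acetonitrile for 203, the other way round for 1 and too close to call for 21; this pair is one of those counted.

For a further pair of this class, the gap in the gas phase carries over to the conductor-like model of acetonitrile as it is, within 1.4 kcal/mol in eight cases of ten; the barriers themselves move at least twice as far: 1.5 kcal/mol in the median against 0.6 kcal/mol; how true the continuum model is lies outside these numbers.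

This pair's gap moves by 0.7 kcal/mol, within the 1.4 kcal/mol that eight of ten keep; the pair's order holds: the phenyl member has the lower barrier in the gas phase and in the conductor-like model of acetonitrile.

How often such an estimate holds was counted on some computed cases of the class; for further cases it may hold less often.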